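Student: When someone quotes the barrier of this cycloaddition, which number do they mean?

Tutor: Look at the molecules before any number. The dipole `C[C:8]#[N+:7][O-:3]` carries a methyl group on C8, then N7, then the terminal oxygen O3. The partner `O=C1C=C(F)C(=O)[CH:1]=[CH:6]1` is a six-membered ring with two carbonyl groups. C1 and C6 each bear one hydrogen and each sit next to one of these carbonyl groups. The fluorine stands on the other double bond of the ring, across from the reacting one. C8-C1 forms and O3-C6 forms, giving `C[C:8]1=[N:7][O:3][C@@H:6]2C(=O)C=C(F)C(=O)[C@H:1]12`. At the transition state the reacting atoms make a ring of five.

The forecaster reasoned that the two carbonyl groups and the fluorine make the ring a good acceptor for the dipole. It expected the barrier to be below that of a plain alkene, and it thought that the small methyl group would hardly stand in the way. For the reaction energy, the forecaster reasoned that trading pi bonds for two sigma bonds should release much energy, and that the lost conjugation of the ring should trim this somewhat.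

Now a convention is needed: barriers are counted from the separated molecules; unless something else is named they are given in electronic energy, in the gas phase, at ωB97M-V/def2-TZVP//B3LYP-D3(BJ)/def2-SVP. For the saddle point the calculation gives a 7.8 kcal/mol barrier in electronic energy above the separated molecules at ωB97M-V/def2-TZVP//B3LYP-D3(BJ)/def2-SVP in the gas phase. On the height, the blind forecast of 13.0 kcal/mol for the barrier in electronic energy above the separated molecules at ωB97M-V/def2-TZVP//B3LYP-D3(BJ)/def2-SVP in the gas phase came out 5.2 kcal/mol too high. The product side yields a reaction energy in electronic energy between the separate, relaxed molecules of the two sides at ωB97M-V/def2-TZVP//B3LYP-D3(BJ)/def2-SVP in the gas phase that comes to -41.5 kcal/mol. The blind forecast of -36.0 kcal/mol for the reaction energy in electronic energy between the separate, relaxed molecules of the two sides at ωB97M-V/def2-TZVP//B3LYP-D3(BJ)/def2-SVP in the gas phase came out 5.5 kcal/mol too high.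

From here only the kind of energy changes. Zero-point energy is the vibrational energy that a molecule keeps even in its lowest state. With it included, going from electronic energy to electronic energy with zero-point energy at B3LYP-D3(BJ)/def2-SVP in the gas phase moves the barrier, counted from the separated molecules, by 0.9 kcal/mol, which counts as about the same. One kind further, going from electronic energy to enthalpy at B3LYP-D3(BJ)/def2-SVP in the gas phase moves the barrier, counted from the separated molecules, by 0.3 kcal/mol, which counts as about the same. Then comes the free energy, where going from electronic energy to free energy (harmonic, 1 atm) at B3LYP-D3(BJ)/def2-SVP in the gas phase raises the barrier, counted from the separated molecules, by 13.0 kcal/mol. This step leaves a 20.8 kcal/mol barrier in free energy (harmonic, 1 atm) above the separated molecules at ωB97M-V/def2-TZVP//B3LYP-D3(BJ)/def2-SVP in the gas phase. Treating the low modes differently yields a 21.2 kcal/mol barrier in free energy (low modes after Grimme, 1 atm) above the separated molecules at ωB97M-V/def2-TZVP//B3LYP-D3(BJ)/def2-SVP in the gas phase. Last comes the standard state, for which the same saddle point has an 18.9 kcal/mol barrier in free energy (harmonic, 1 M) above the separated molecules at ωB97M-V/def2-TZVP//B3LYP-D3(BJ)/def2-SVP in the gas phase.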